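Notes to self on one step, as drawn: `c1(ccc(cc1C(=O)N[C@H](C)c1cccc(c1)-c1sc(cc1)CN1CCCC1)NC1C[N:8](C1)CCC[CH2:7][Br:1])C>>O=C(N[C@@H](c1cccc(-c2sc(CN3CCCC3)cc2)c1)C)c1cc(NC2C[N+:8]3(CCC[CH2:7]3)C2)ccc1C.[Br-:1]`. N8 sits in a four-membered ring and carries a straight chain of four carbons. C7 is the terminal methylene of that chain, and Br1 sits on it. The aryl amino group stands on the ring carbon two bonds from N8. The methyl and the amide sit on that aryl ring, and the thiophene and the pyrrolidine lie beyond the amide. The drawing shows a cyclisation in which an amine expels bromide from its own chain. Two bonds change: N8-C7 forms and C7-Br1 breaks. N8 is neutral in the reactant and carries four carbons and a formal positive charge in the product, and Br1 appears as bromide. The product has a new five-membered ring beside the four-membered one, and the two rings share one atom.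

A note on terms: Wiberg bond orders stem from GFN2-xTB. What lengths do N8-C7 and C7-Br1 have at the saddle point, and what are their bond orders? What is the barrier, and where does the step finish?

The reactant has C7-Br1 at 1.95 Å at the start of the path. The saddle point shows lengths of 2.05 Å for N8-C7 and 2.43 Å for C7-Br1 in the transition structure. On bonding, the same structure has N8-C7 with a bond order of 0.29 and C7-Br1 with a bond order of 0.60. The product has an N8-C7 separation of 1.49 Å at the path's product end.

Now for the energy: counting starts at the minimum at the start of the path, with gas-phase free energy (298 K and 1 atm, low modes after Grimme), unless noted. The coordinates and energies are those of OrbMol v2 (a neural network potential). For this step the calculation finds a barrier that comes to 23.3 kcal/mol. The ring closure comes with a reaction energy of -8.1 kcal/mol from one end of the path to the other, where the products stay together as an ion pair. The barrier rests on one starting conformer. The potential was built to copy ωB97M-V with def2-TZVPD.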